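Student: What happens in `C[N+:2](C)(C)[N-:8][C:3](=[O:1])[CH2:4]c1cccnc1>>C[N:2](C)C.c1cncc([CH2:4][N:8]=[C:3]=[O:1])c1`, and how is its barrier corrected between two kinds of energy?

Tutor: Three bonds have to change: C4-N8 forms, C4-C3 breaks and N8-N2 breaks. As drawn, from left to right, this step is a Curtius-type rearrangement of an N-acyl aminimide, the carbon group passing from the acyl carbon to nitrogen as the tertiary amine leaves. The reactant `C[N+:2](C)(C)[N-:8][C:3](=[O:1])[CH2:4]c1cccnc1` is one overall neutral molecule with two formal charges on neighbouring atoms. N2 carries three methyl groups and the positive charge, and it is bonded to N8, which carries the negative charge. N8 is also bonded to the acyl carbon C3, which holds a double bond to O1. C3 is joined to the methylene carbon C4, and C4 bears a pyridine ring through the ring carbon meta to the ring nitrogen. Two molecules come out of the step. One is trimethylamine, `C[N:2](C)C`, in which N2 is uncharged. The other is the isocyanate `[O:1]=[C:3]=[N:8][CH2:4]c1cccnc1`, which has the new C4-N8 bond, and C3-N8 rises to a double bond. N8 now bears C4 and C3, and it has lost its formal charge.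

Measured from the reactant at its lowest located minimum, the two barriers share one level, B3LYP-D3(BJ)/def2-SVP in the gas phase, which also gave geometries and harmonic frequencies; in this class one molecule passes through the saddle point. At absolute zero the vibrations still hold energy, the zero-point energy; its change up to the saddle point corrects the electronic barrier. In electronic energy the barrier is 31.9 kcal/mol, with zero-point energy 27.9 kcal/mol: this step's correction comes to -4.0 kcal/mol. Counted over 33 of the class's steps, the correction has a median of -4.0 kcal/mol; the middle four fifths reach from -4.2 kcal/mol to -3.9 kcal/mol; the step told here lies inside that range. For a further step of the class: its electronic barrier less 4.0 kcal/mol, margin 0.2 kcal/mol: enough in at least four of five counted steps. Checked on this step itself: 27.9 kcal/mol from the rule, 27.9 kcal/mol from the calculation, a distance of 0.0 kcal/mol, inside the margin.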